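The forecaster saw the structures, the bonds that change, the level and the medium. It saw no number of the calculation. I start where it started, with the drawing. I write the step down: `CC(C)=[C:5]1[O:1][C:7](=O)[C@H:9]1C(=O)C(F)(F)F>>CC(C)=[C:5]=[O:1].O=C(C(F)(F)F)[CH:9]=[C:7]=O`.

As drawn, from left to right, this step is a [2+2] cycloreversion of a 4-alkylidene beta-lactone to two ketenes.

I read the left side atom by atom. The ring has four atoms: C5, O1, C7 and C9. O1 links C5 and C7. C9 links C5 and C7 from the other side. C5 carries an exocyclic double bond to the carbon with the two methyl groups. C7 carries the carbonyl oxygen. C9 carries one hydrogen and the trifluoroacetyl group. Two ring bonds break, C9-C5 and C7-O1. Now the right side. One ketene, `CC(C)=[C:5]=[O:1]`, holds C5 and O1. The other, `O=[C:7]=[CH:9]C(=O)C(F)(F)F`, holds C9 and C7. O1-C5 rises to a double bond. C9-C7 rises to a double bond. I need nothing more from the drawing.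

Now I turn to the reasoning, and I keep it short. The forecaster reasoned that opening the small ring would lower the barrier. It reasoned that both ketenes would be stabilised. It expected the two methyl groups to help one fragment. It expected conjugation with the ketone carbonyl to help the other. It thought the split into two molecules would pay in entropy as well. The forecaster inferred its barrier from those items.

Then the two lengths. The forecaster argued that the carbon-oxygen bond of the ring would be the weaker and more polar one. It pictured the ring oxygen as a leaving group. It expected that bond to stretch furthest. It expected the carbon-carbon bond to stay somewhat shorter.

Last, the place of the saddle point. The forecaster judged that bond breaking would be advanced while the cumulated bonds would be unfinished. It concluded that the transition state would be central.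

Now the calculation. I begin with the path: the path runs in one stage. In the transition state on it, the trifluoroacetyl carbonyl is s-cis to the forming C9-C7 double bond. I hold the energies back and take the two ring bonds one at a time.

I commit to C9-C5. The ring bond enters with a C9-C5 distance of 1.51 Å at the reactant end of the path. Then comes a C9-C5 distance of 2.04 Å at the transition state. The forecast of 1.95 Å for C9-C5 is 0.09 Å shorter than the calculated value and counts as a hit.

I move to C7-O1. This ring bond enters with a C7-O1 distance of 1.37 Å at the reactant end of the path. The calculation then has a C7-O1 distance of 1.90 Å at the transition state. The forecast of 2.05 Å for C7-O1 is 0.15 Å longer than the calculated value and counts as a hit. But the guess that the carbon-carbon bond would stay shorter does not hold: C9-C5 is longer than C7-O1 at the transition state.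

Length is one measure. Bond order is the other. How far have the bonds come? Bond orders are Wiberg bond orders in the IAO basis and charges are IAO charges, at B3LYP-D3(BJ)/def2-SVP. The bond order of C9-C5 at the transition state, 0.40, and that of C7-O1, 0.35, are about the same. The other pair, C9-C7 and O1-C5, shows a bond order of 1.21 for C9-C7 at the transition state and a bond order of 1.45 for O1-C5. I want this as progress. C9-C5 stands at 59% of its change in bond order. Likewise, C7-O1 stands at 66% of its change in bond order. On average the two breaking bonds stand at 63% of their change in bond order. As for the place of the saddle point on the path, the blind forecast that the transition state would be central does not hold: the saddle point is late.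

Charges next, each atom beside itself. For C9 I have -0.26 e on C9 at the reactant end of the path, then -0.35 e on C9 at the transition state. For C5 I have 0.17 e on C5 at the reactant end of the path, then 0.32 e on C5 at the transition state. For O1 I have -0.32 e on O1 at the reactant end of the path, then -0.39 e on O1 at the transition state. For C7 I have 0.55 e on C7 at the reactant end of the path, then 0.54 e on C7 at the transition state.

The energies remain. Energies are given in free energy (harmonic, 1 atm) at ωB97M-V/def2-TZVP//B3LYP-D3(BJ)/def2-SVP in the gas phase, unless something else is named, and a barrier is counted from the minimum at the reactant end of the path. For the whole step the calculation has an 11.1 kcal/mol reaction energy in free energy (harmonic, 1 atm) between the minima at the two ends of the path at ωB97M-V/def2-TZVP//B3LYP-D3(BJ)/def2-SVP in the gas phase. The climb comes out as a 48.8 kcal/mol barrier in free energy (harmonic, 1 atm) above the minimum at the reactant end of the path at ωB97M-V/def2-TZVP//B3LYP-D3(BJ)/def2-SVP in the gas phase. The blind forecast of 32.0 kcal/mol for the barrier in free energy (harmonic, 1 atm) above the minimum at the reactant end of the path at ωB97M-V/def2-TZVP//B3LYP-D3(BJ)/def2-SVP in the gas phase lies 16.8 kcal/mol under the calculated value.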